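`C1C[N+:9]([O-:5])=[CH:6]C1.FC(F)[C:4]#[CH:2]>>FC(F)[C:4]1=[CH:2][C@@H:6]2CCC[N:9]2[O:5]1`

`C1C[N+:9]([O-:5])=[CH:6]C1.N#CC[C:4]#[CH:2]>>N#CC[C:4]1=[CH:2][C@H:6]2CCC[N:9]2[O:5]1`

Each of the two reactions drawn here, read from left to right, is a 1,3-dipolar cycloaddition of a nitrone to an alkyne.

The single change between the two drawings lies on C4: the difluoromethyl member carries a difluoromethyl group there, and the cyanomethyl member a cyanomethyl group, whose methylene carbon is bonded to C4 and carries the cyano group. The nitrone is the same molecule in both reactions: a ring of five atoms holding N9, C6 and three methylene carbons, with O5 on N9. N9 bears the formal positive charge and O5 the formal negative one, and C6, which carries one hydrogen, is doubly bonded to N9. The partner is in each case a terminal alkyne: C2 carries one hydrogen, C4 carries the varied group, and a triple bond joins them. Two bonds form, C6-C2 and O5-C4. The varied group therefore sits directly on a reacting atom: C4 gains a bond to O5. C6-N9 drops to a single bond, and C2-C4 becomes a double bond. Each product is a neutral fused bicycle: a new ring of five atoms, O5, C4, C2, C6 and N9, shares N9 and C6 with the old ring, and C6 is now a stereocentre.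

Electronic energy and the level B3LYP-D3(BJ)/def2-SVP hold for every barrier here; at 1.0 kcal/mol or less a gap counts as too close to call; no structure is optimised anew in the solvent model: the geometries are the gas-phase ones; the zero of both barriers is the separated molecules.

In the gas phase the barrier is 3.6 kcal/mol for the difluoromethyl member and 4.3 kcal/mol for the cyanomethyl member; at 0.7 kcal/mol apart the two are too close to call.

In a conductor-like polarizable continuum model of acetonitrile one finds a barrier of 7.1 kcal/mol for the difluoromethyl member and of 9.0 kcal/mol for the cyanomethyl member; between the two lies a gap of 1.9 kcal/mol, the difluoromethyl member being the lower.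

The change from the gas phase to the conductor-like model of acetonitrile moves the difluoromethyl member's barrier by +3.5 kcal/mol and the cyanomethyl member's by +4.7 kcal/mol: the gap (the cyanomethyl member's barrier less the difluoromethyl member's) goes from +0.7 kcal/mol to +1.9 kcal/mol and so moves by 1.2 kcal/mol.

Over 266 counted pairs, made of 274 reactions of this class, barriers move by 4.0 kcal/mol in the median, gaps by 0.4 kcal/mol, each taken without its sign; in eight of ten pairs the gap moves by 0.8 kcal/mol at most; among the 183 pairs with a called gap in the gas phase the order is the same in the conductor-like model of acetonitrile for 162, the other way round for 1 and too close to call for 20; the count holds this pair too.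

If a further pair of this class is in question, take the gap in the gas phase as the estimate of the gap in the conductor-like model of acetonitrile, usually to within 0.8 kcal/mol; a barrier by itself moves by 4.0 kcal/mol in the median, at least twice as far as a gap (0.4 kcal/mol); these numbers are on the change of medium alone, not on how true the continuum model is.

Here the gap moves by 1.2 kcal/mol and so lies beyond the 0.8 kcal/mol that eight of ten keep; the order of the two is too close to call in the gas phase and called in the conductor-like model of acetonitrile, with the difluoromethyl member the lower.

How often such an estimate holds was counted on some computed cases of the class; for further cases it may hold less often.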